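Notes to self on what sits on and next to the reacting atoms, read straight off the drawing: `CC/[C:6]([CH+][CH:4]=[CH2:7])=[CH:1]\C(F)(F)F>>CC[C:6]1=C[CH+:4][CH2:7][C@@H:1]1C(F)(F)F`. The step drawn here, read from left to right, is a 4 pi electrocyclic ring closure of a pentadienyl cation.

The reactant is an open chain of five carbons: C1, C6, an unlabelled carbon, C4 and C7. The positive charge is drawn on the unlabelled middle carbon, which bears one hydrogen. C1 is one end of the chain: it carries one hydrogen and the trifluoromethyl group, and it is double-bonded to C6. C6 carries the ethyl group and no hydrogen, and it is joined directly to the cationic carbon. The next carbon along the chain is C4, with one hydrogen, double-bonded to C7. C7 is the other end of the chain, a methylene end with two hydrogens and no substituent. The two carbons that have to meet are unlike as drawn: C1 bears the trifluoromethyl group, C7 bears hydrogens alone.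

Now across the arrow. C7 and C1 are joined: C7-C1 is the new bond, and it closes the chain into a ring. C4-C7 drops to a single bond. C6-C1 drops to a single bond as well.

The product is a five-membered carbon ring that holds all five chain carbons. C1 is now a stereocentre, bearing one hydrogen and the trifluoromethyl group. C7 is a ring methylene. C6 still bears the ethyl group and is now double-bonded to the unlabelled ring carbon, and the positive charge is drawn on C4, next to that carbon.

Gas phase, electronic energies, barriers from the reactant at its lowest located minimum; the geometries come from B3LYP-D3(BJ)/def2-SVP. At B3LYP/def2-SVP this step's barrier is 9.7 kcal/mol, at B3LYP-D3(BJ)/def2-SVP 8.5 kcal/mol: a move by -1.2 kcal/mol. The 87 steps of its class computed alike show -1.2 kcal/mol in the median for that change, eight of ten between -2.3 kcal/mol and -0.2 kcal/mol: this step lies inside that span. For a next step of this class computed alike: add the class's median to the barrier at B3LYP/def2-SVP and allow for 1.1 kcal/mol: in eight of ten or more of these steps the sum lay that near the barrier at B3LYP-D3(BJ)/def2-SVP. For this step the sum is 8.5 kcal/mol and the barrier at B3LYP-D3(BJ)/def2-SVP 8.5 kcal/mol: 0.0 kcal/mol apart, within the allowance; taken as it is, the barrier at B3LYP/def2-SVP misses that at B3LYP-D3(BJ)/def2-SVP by 1.2 kcal/mol; this step is one of the 87 steps counted.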